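The groups that sit next to the metal come first, and the whole step is drawn here: `Fc1cc(F)c2c(c1)[C:5](=[O:3])[C@H](c1ccccc1)CO2.[FeH2:1]<-1<-2(<-[C-]#[O+])<-[P:7](CC[NH:9]2CC[P:8]1(C(C)C)C(C)C)(C(C)C)C(C)C>>[FeH+:1]<-1<-2(<-[P:7](C(C)C)(CC[NH:9]1CC[P:8]2(C(C)C)C(C)C)C(C)C)<-[C-]#[O+].Fc1cc(F)c2c(c1)[C@H:5]([O-:3])[C@H](c1ccccc1)CO2`. The ligands of Fe1 at the start include carbon monoxide and an amine pincer with two diisopropylphosphino arms. Phosphorus atoms P7 and P8 and the nitrogen N9 of that pincer are all bonded to Fe1, N9 carries H9, and hydrides H1a and H1b sit on Fe1 as well. The partner is a ketone: C5 is double-bonded to O3 and belongs to an oxygen-containing ring fused to a benzene ring bearing fluorine, and a phenyl group sits on the ring carbon bonded to C5. Of the atoms on the metal, H1b is the one that moves, while H1a stays on Fe1. The drawn charges at the end put a positive charge on Fe1 and a negative one on O3. What happens here is the shift of a hydride from a pincer complex of iron to a carbonyl group, as far as the ion pair. By the drawing, C5-H1b forms, and Fe1-H1b breaks. Energies and coordinates were computed with OrbMol v2, a neural network potential. The drawing leaves several matters open. Does H9 stay on N9 or pass to O3? Do the two ions part? Does H1b leave Fe1 entirely? Which spin state applies? What do the moving bonds measure at the transition state? How much energy does the step take? All three points were calculated with paired spins, as a singlet. This is one step of the cycle, from a complex taken as formed. Now the shape at the three points can be told in turn. At the start the two drawn molecules make up one complex. C5-H1b is 1.61 Å at the saddle, and at the saddle point Fe1-H1b is 1.68 Å. O3···H9 comes to 1.94 Å at the transition state, and N9-H9 stands at 1.03 Å at the saddle point. O3-C5 is 1.25 Å at the saddle, and Fe1-H1a is 1.53 Å at the saddle. At the saddle point Fe1-P7 comes to 2.23 Å, and at the saddle point Fe1-P8 comes to 2.21 Å. At the end H9 is still on N9 and holds O3, and the two ions lie together as a pair. The drawing omits it, but at the end H1b is still held by Fe1 as well. Bond lengths at the start and the end are left out, as too few were checked. The energies remain. OrbMol v2 was fitted to ωB97M-V/def2-TZVPD; a small network taught at this level on similar steps corrected the electronic energies. Zero-point energy is not part of the electronic energies, and a hydrogen moves in this step. Energies are gas-phase electronic energy, measured from the starting form. The step has an activation barrier of 8.4 kcal/mol. Just one starting arrangement and conformer of the partners was followed. The second minimum sits 4.6 kcal/mol above the first, which leaves 3.8 kcal/mol for the reverse step.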